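How much does the barrier of this step depend on the level of theory?

Start with the drawing: `C[C:11]1=[CH:4][CH:12]=[C:6](C(F)(F)F)[CH2:9][CH2:13]1.C[C:3]#[C:2]C>>C[c:11]1[cH:4][cH:12][c:6](C(F)(F)F)[cH:9][cH:13]1.C/[CH:3]=[CH:2]\C`. On the left stands a six-membered ring. C9 and C13 are its two neighbouring saturated carbons, and they carry the named hydrogens H9 and H13. C9 is bonded to C6, which bears the trifluoromethyl group. C13 is bonded to C11, which bears a methyl group. In the second molecule, C3 and C2 each carry a methyl group and are joined by a triple bond. Two bonds break, C9-H9 and C13-H13, and two form, H9-C3 and H13-C2. C3-C2 is drawn double on the right, and the ring is drawn as a benzene ring.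

The step drawn here, read from left to right, is a transfer of two hydrogens from a cyclohexadiene to an alkyne, drawn as one step.

The saddle point and the minima on both sides were optimised at B3LYP-D3(BJ)/def2-SVP, and each further level is a single point on those structures. How high is the barrier, what is the reaction energy, and what does each further level give?

Unless something else is named, barriers are counted from the separated molecules and given in electronic energy, in the gas phase, at B3LYP-D3(BJ)/def2-SVP. The calculation gives a 24.5 kcal/mol barrier at B3LYP-D3(BJ)/def2-SVP in the gas phase, in electronic energy, above the separated molecules. With it comes a reaction energy of -43.3 kcal/mol at B3LYP-D3(BJ)/def2-SVP in the gas phase, in electronic energy, between the separate, relaxed molecules of the two sides.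

Begin with the level that differs from the geometry's own in its basis set alone. Its single point returns a 26.9 kcal/mol barrier at B3LYP-D3(BJ)/6-31G(d)//B3LYP-D3(BJ)/def2-SVP in the gas phase, in electronic energy, above the separated molecules. Beside that stands a reaction energy of -43.6 kcal/mol at B3LYP-D3(BJ)/6-31G(d)//B3LYP-D3(BJ)/def2-SVP in the gas phase, in electronic energy, between the separate, relaxed molecules of the two sides. Going from B3LYP-D3(BJ)/def2-SVP to B3LYP-D3(BJ)/6-31G(d)//B3LYP-D3(BJ)/def2-SVP, in electronic energy in the gas phase, raises the barrier, counted from the separated molecules, by 2.4 kcal/mol.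

The next level keeps the basis set of the geometry's own level and has another functional. Here the calculation has a 22.1 kcal/mol barrier at PBE0-D3(BJ)/def2-SVP//B3LYP-D3(BJ)/def2-SVP in the gas phase, in electronic energy, above the separated molecules. The step then has a reaction energy of -43.1 kcal/mol at PBE0-D3(BJ)/def2-SVP//B3LYP-D3(BJ)/def2-SVP in the gas phase, in electronic energy, between the separate, relaxed molecules of the two sides. Going from B3LYP-D3(BJ)/def2-SVP to PBE0-D3(BJ)/def2-SVP//B3LYP-D3(BJ)/def2-SVP, in electronic energy in the gas phase, lowers the barrier, counted from the separated molecules, by 2.4 kcal/mol.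

A third functional comes with that basis set too. This level yields a 29.7 kcal/mol barrier at ωB97X-D/def2-SVP//B3LYP-D3(BJ)/def2-SVP in the gas phase, in electronic energy, above the separated molecules. Its companion is a reaction energy of -41.6 kcal/mol at ωB97X-D/def2-SVP//B3LYP-D3(BJ)/def2-SVP in the gas phase, in electronic energy, between the separate, relaxed molecules of the two sides. Going from B3LYP-D3(BJ)/def2-SVP to ωB97X-D/def2-SVP//B3LYP-D3(BJ)/def2-SVP, in electronic energy in the gas phase, raises the barrier, counted from the separated molecules, by 5.2 kcal/mol.

Now keep that functional and change the basis set. On the same geometries the result is a 33.9 kcal/mol barrier at ωB97X-D/def2-TZVP//B3LYP-D3(BJ)/def2-SVP in the gas phase, in electronic energy, above the separated molecules. For the whole step we read a reaction energy of -40.8 kcal/mol at ωB97X-D/def2-TZVP//B3LYP-D3(BJ)/def2-SVP in the gas phase, in electronic energy, between the separate, relaxed molecules of the two sides. Going from B3LYP-D3(BJ)/def2-SVP to ωB97X-D/def2-TZVP//B3LYP-D3(BJ)/def2-SVP, in electronic energy in the gas phase, raises the barrier, counted from the separated molecules, by 9.4 kcal/mol.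

The last level shares this basis set and has a functional of its own. There the saddle point stands at a 36.0 kcal/mol barrier at ωB97M-V/def2-TZVP//B3LYP-D3(BJ)/def2-SVP in the gas phase, in electronic energy, above the separated molecules. The two sides are separated by a reaction energy of -39.9 kcal/mol at ωB97M-V/def2-TZVP//B3LYP-D3(BJ)/def2-SVP in the gas phase, in electronic energy, between the separate, relaxed molecules of the two sides. Going from B3LYP-D3(BJ)/def2-SVP to ωB97M-V/def2-TZVP//B3LYP-D3(BJ)/def2-SVP, in electronic energy in the gas phase, raises the barrier, counted from the separated molecules, by 11.5 kcal/mol.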